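`O=[N+]([O-])[c:3]1nc[cH:9][n:8][n:6]1.COC(C[C:5]#[CH:2])OC`

A nitro group sits on C3 of the six-membered ring of `O=[N+]([O-])[c:3]1nc[cH:9][n:8][n:6]1`; C3 is bonded to N6 and to a third ring nitrogen, and C9, which bears a hydrogen, is bonded to N8, with N6 and N8 adjacent to each other. In the alkyne `[CH:2]#[C:5]CC(OC)OC`, C2 is the terminal carbon and bears a hydrogen, and C5 bears a methylene group, which is bonded to a carbon with two methoxy groups. The step as drawn is `O=[N+]([O-])[c:3]1nc[cH:9][n:8][n:6]1.COC(C[C:5]#[CH:2])OC>>COC(C[c:5]1[cH:9]cn[c:3]([N+](=O)[O-])[cH:2]1)OC.[N:8]#[N:6]`. As drawn, from left to right, this step is a Diels-Alder reaction of a triazine or pyridazine with an alkyne in which dinitrogen leaves in the same kinetic step. From the saddle point the path followed at this level leads down to the aromatic ring and dinitrogen and passes the bicyclic adduct's geometry without stopping at a minimum. The right-hand side holds two molecules: the substituted pyridine `COC(C[c:5]1[cH:9]cn[c:3]([N+](=O)[O-])[cH:2]1)OC` and dinitrogen, `[N:8]#[N:6]`. Two bonds are new on that side, both between carbons of the two reactants: C3-C2 forms between the nitro-bearing carbon and the hydrogen-bearing end of the alkyne, and C9-C5 forms between the ring carbon with its hydrogen and the alkyne end with the methylene group. Two bonds are gone: C3-N6 breaks and N8-C9 breaks, and these are the two bonds that tie N6 and N8 to the rest of the ring. N6-N8, a ring bond on the left, is drawn as the triple bond of dinitrogen on the right. C2-C5, drawn as a triple bond in the alkyne, is a ring bond of the pyridine. That pyridine ring is made up of C3, C2, C5, C9, the carbon next to C9 and the nitrogen next to C3, and this nitrogen is its only ring nitrogen. One set of geometries, optimised at B3LYP-D3(BJ)/def2-SVP, serves both levels; reaction energies are differences between the separate, relaxed molecules of the two sides; all energies are electronic energies in the gas phase. The reaction energy of this step is -105.2 kcal/mol at B3LYP/def2-SVP, -109.1 kcal/mol at B3LYP-D3(BJ)/def2-SVP; that is a shift of -3.9 kcal/mol. Over 296 counted steps of this class, the median shift is -4.1 kcal/mol and eight of ten fall between -5.8 kcal/mol and -3.1 kcal/mol; this step is not among those counted; it lies inside that span. On a further step of the class, take 4.1 kcal/mol off the value at B3LYP/def2-SVP, and the result estimates that step's reaction energy at B3LYP-D3(BJ)/def2-SVP, usually to within 1.7 kcal/mol, as far as that span reaches from the median; the margin tells how well the one level can stand in for the other in this class, not how accurate either is. On this step: -105.2 kcal/mol less 4.1 kcal/mol gives -109.3 kcal/mol; the value computed at B3LYP-D3(BJ)/def2-SVP is -109.1 kcal/mol, a gap of 0.2 kcal/mol, inside the margin; without the median shift the two values lie 3.9 kcal/mol apart.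

How often such an estimate holds was counted on some computed cases of the class; for further cases it may hold less often.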